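A: How high is the barrier of this step, and how far does the number differ from one level of theory to the next?

B: Start with the structures, because the drawing tells you which groups sit at the reacting atoms: `Clc1ccc([CH:1]=[N+:2]=[N-:8])cc1.c1coc([C:4]#[CH:9])c1>>Clc1ccc([C@H:1]2[N:2]=[N:8][CH:9]=[C:4]2c2ccco2)cc1`. In the molecule on the left, C1 carries one hydrogen and a benzene ring with a chlorine atom on it. C1 is bonded to N2, and N2 is bonded to the terminal N8. In the second molecule, C4 carries the furan ring, while C9 carries one hydrogen. C4-C9 is drawn as a triple bond on the left and as a double bond on the right. On the right, C1-C4 and N8-C9 are new bonds, and C1-N2 drops to a single bond. The product has a five-membered ring made of C1, N2, N8, C9 and C4.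

As drawn, from left to right, this step is a 1,3-dipolar cycloaddition of a diazo compound to an alkyne.

At the saddle point, the reacting atoms form a ring of five atoms. The saddle point and the minima on both sides were optimised at B3LYP-D3(BJ)/def2-SVP, and every other level here is a single point on those geometries. So there are two questions to ask. How high is the barrier at the level of the geometries? And what do the other levels give for the same structures?

Here the level is B3LYP-D3(BJ)/def2-SVP in the gas phase, energies are told in electronic energy and a barrier is measured from the separated molecules, save where something else is named.

For the step as a whole, the calculation gives a barrier of 10.1 kcal/mol in electronic energy above the separated molecules at B3LYP-D3(BJ)/def2-SVP in the gas phase. Between its two ends stands a reaction energy that comes to -53.5 kcal/mol in electronic energy between the separate, relaxed molecules of the two sides at B3LYP-D3(BJ)/def2-SVP in the gas phase.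

Now take the single points, beginning with M06-2X/def2-TZVP. This one gives a barrier of 16.1 kcal/mol in electronic energy above the separated molecules at M06-2X/def2-TZVP//B3LYP-D3(BJ)/def2-SVP in the gas phase. For the two ends of the step, it has a reaction energy that comes to -50.7 kcal/mol in electronic energy between the separate, relaxed molecules of the two sides at M06-2X/def2-TZVP//B3LYP-D3(BJ)/def2-SVP in the gas phase. In electronic energy in the gas phase, the change from B3LYP-D3(BJ)/def2-SVP to M06-2X/def2-TZVP//B3LYP-D3(BJ)/def2-SVP raises the barrier, counted from the separated molecules, by 6.0 kcal/mol.

The second single point uses ωB97X-D/def2-SVP. Here the saddle point stands at a barrier of 13.3 kcal/mol in electronic energy above the separated molecules at ωB97X-D/def2-SVP//B3LYP-D3(BJ)/def2-SVP in the gas phase. The two ends of the step are separated by a reaction energy that comes to -59.7 kcal/mol in electronic energy between the separate, relaxed molecules of the two sides at ωB97X-D/def2-SVP//B3LYP-D3(BJ)/def2-SVP in the gas phase. In electronic energy in the gas phase, the change from B3LYP-D3(BJ)/def2-SVP to ωB97X-D/def2-SVP//B3LYP-D3(BJ)/def2-SVP raises the barrier, counted from the separated molecules, by 3.2 kcal/mol.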